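`N#Cc1ccc([C:6]#[N+:4][CH2-:1])cc1.CN(C)[C:3]#[N:2]`

Barrier notes, for later. On the first reactant, C6 carries a benzene ring with a cyano group para to it, N4 stands next to C6 with a formal positive charge, and C1 beyond it is a bare methylene end with a formal negative charge. On the second reactant, C3 carries a dimethylamino group and has a triple bond to N2. The step as drawn: `N#Cc1ccc([C:6]#[N+:4][CH2-:1])cc1.CN(C)[C:3]#[N:2]>>CN(C)[C:3]1=[N:2][CH2:1][N:4]=[C:6]1c1ccc(C#N)cc1`. As drawn, from left to right, this step is a 1,3-dipolar cycloaddition of a nitrile ylide to a cyano group.

Reading the drawing: two bonds form, C6-C3 and C1-N2. C3-N2 and C6-N4 are each drawn triple in the reactants and double in the product. The product holds a five-membered ring, with the dimethylamino group and the cyanophenyl group on neighbouring ring carbons.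

Open questions: how high is the barrier to this ring, and what does that one word cover? How far does the number move with the kind of energy, with the level, with the medium?

Start with the convention: what follows is electronic energy at ωB97M-V/def2-TZVP on geometries from B3LYP-D3(BJ)/def2-SVP in the gas phase, with each barrier counted from the separated molecules, wherever nothing else is named. The climb to the saddle point comes out as a 7.2 kcal/mol barrier at ωB97M-V/def2-TZVP//B3LYP-D3(BJ)/def2-SVP in the gas phase, in electronic energy, above the separated molecules.

Now the kinds of energy, one at a time. The zero-point correction brings an 8.5 kcal/mol barrier at ωB97M-V/def2-TZVP//B3LYP-D3(BJ)/def2-SVP in the gas phase, in electronic energy with zero-point energy, above the separated molecules. Enthalpy comes next, with a 7.9 kcal/mol barrier at ωB97M-V/def2-TZVP//B3LYP-D3(BJ)/def2-SVP in the gas phase, in enthalpy, above the separated molecules. At B3LYP-D3(BJ)/def2-SVP in the gas phase, enthalpy in place of electronic energy moves the barrier, counted from the separated molecules, by 0.7 kcal/mol: the two values count as about the same. Free energy enters in harmonic form as a 21.6 kcal/mol barrier at ωB97M-V/def2-TZVP//B3LYP-D3(BJ)/def2-SVP in the gas phase, in free energy (harmonic, 1 atm), above the separated molecules. At B3LYP-D3(BJ)/def2-SVP in the gas phase, free energy (harmonic, 1 atm) in place of electronic energy raises the barrier, counted from the separated molecules, by 14.4 kcal/mol. With the other standard state, the calculation has a 19.7 kcal/mol barrier at ωB97M-V/def2-TZVP//B3LYP-D3(BJ)/def2-SVP in the gas phase, in free energy (harmonic, 1 M), above the separated molecules.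

The treatment of low modes after Grimme gives each vibration an entropy between that of a harmonic oscillator and that of a free rotor, closer to the rotor the softer the vibration, while zero-point energy and enthalpy stay harmonic. That treatment brings a 22.4 kcal/mol barrier at ωB97M-V/def2-TZVP//B3LYP-D3(BJ)/def2-SVP in the gas phase, in free energy (low modes after Grimme, 1 atm), above the separated molecules. Its counterpart at the other standard state is a 20.5 kcal/mol barrier at ωB97M-V/def2-TZVP//B3LYP-D3(BJ)/def2-SVP in the gas phase, in free energy (low modes after Grimme, 1 M), above the separated molecules.

Back to bare electronic energy, for the same geometries at other levels. The barrier in electronic energy above the separated molecules in the gas phase, always with the saddle point and the minima on both sides as optimised at B3LYP-D3(BJ)/def2-SVP, comes to 5.1 kcal/mol at B3LYP-D3(BJ)/def2-SVP, 10.9 kcal/mol at B3LYP/6-31G(d), 7.3 kcal/mol at B3LYP-D3(BJ)/def2-TZVP, 7.3 kcal/mol at M06-2X/6-311+G(d,p) and 7.2 kcal/mol at ωB97M-V/def2-TZVP. Each of these can also be read as a shift against the level that made the geometries. With B3LYP-D3(BJ)/def2-SVP as the reference, B3LYP/6-31G(d)//B3LYP-D3(BJ)/def2-SVP gives a barrier, counted from the separated molecules, that is 5.8 kcal/mol higher, in electronic energy in the gas phase. In the same comparison, with B3LYP-D3(BJ)/def2-SVP as the reference, B3LYP-D3(BJ)/def2-TZVP//B3LYP-D3(BJ)/def2-SVP gives a barrier, counted from the separated molecules, that is 2.2 kcal/mol higher, in electronic energy in the gas phase. The third shift on my list: with B3LYP-D3(BJ)/def2-SVP as the reference, M06-2X/6-311+G(d,p)//B3LYP-D3(BJ)/def2-SVP gives a barrier, counted from the separated molecules, that is 2.2 kcal/mol higher, in electronic energy in the gas phase.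

Last comes the medium, with two solvents and two continuum models. Going from the gas phase to a conductor-like polarizable continuum model of toluene at B3LYP-D3(BJ)/def2-SVP, in electronic energy, raises the barrier, counted from the separated molecules, by 1.8 kcal/mol, and going from the gas phase to the SMD (solvation model based on density) continuum model of toluene at B3LYP-D3(BJ)/def2-SVP, in electronic energy, raises the barrier, counted from the separated molecules, by 3.9 kcal/mol. For the other solvent, going from the gas phase to a conductor-like polarizable continuum model of acetonitrile at B3LYP-D3(BJ)/def2-SVP, in electronic energy, raises the barrier, counted from the separated molecules, by 3.3 kcal/mol, and going from the gas phase to the SMD (solvation model based on density) continuum model of acetonitrile at B3LYP-D3(BJ)/def2-SVP, in electronic energy, raises the barrier, counted from the separated molecules, by 4.8 kcal/mol.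

Where does the step lead, once the ring has closed? The path ends with a -63.5 kcal/mol reaction energy at ωB97M-V/def2-TZVP//B3LYP-D3(BJ)/def2-SVP in the gas phase, in electronic energy, between the minima at the two ends of the path. The geometry's own level has a -57.5 kcal/mol reaction energy at B3LYP-D3(BJ)/def2-SVP in the gas phase, in electronic energy, between the minima at the two ends of the path.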